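What does "the barrier" of this step mean, when one saddle point can be quoted as several numbers?

Look at the drawing first: `[CH2:9]=[CH:4][CH:5]=[CH2:2].c1cc(C[CH:3]=[O:6])co1>>c1cc(C[C@@H:3]2[CH2:9][CH:4]=[CH:5][CH2:2][O:6]2)co1`. C3 is the carbonyl carbon of the aldehyde, double-bonded to O6, and it carries a hydrogen and a methylene leading to a furan ring. C9 and C2 are the unsubstituted methylene ends of the diene, with C4 and C5 between them. C9-C3 forms and C2-O6 forms, so a six-membered ring closes with O6 inside it. C4-C5 rises to a double bond, while C9-C4, C5-C2 and C3-O6 each drop to a single bond.

As drawn, from left to right, this step is a hetero-Diels-Alder reaction of a diene with a heterodienophile.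

The forecaster reasoned that the methylene on C3 insulated the carbonyl from the furan ring. The forecaster thought that the diene had no donor groups. The forecaster concluded that neither partner was activated. The forecaster expected a barrier above that of a comparable all-carbon case. The forecaster judged that a new carbon-oxygen bond won at the expense of the carbonyl pi bond would be less rewarding than the all-carbon version. The step should therefore be downhill by a moderate amount.

Now for the numbers, where the level is ωB97M-V/def2-TZVP//B3LYP-D3(BJ)/def2-SVP in the gas phase, the energies are given in electronic energy and a barrier is counted from the separated molecules, unless something else is named. The calculation finds a barrier of 24.7 kcal/mol in electronic energy above the separated molecules at ωB97M-V/def2-TZVP//B3LYP-D3(BJ)/def2-SVP in the gas phase. The blind forecast of 31.0 kcal/mol for the barrier in electronic energy above the separated molecules at ωB97M-V/def2-TZVP//B3LYP-D3(BJ)/def2-SVP in the gas phase came out 6.3 kcal/mol too high.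

That is the bare electronic figure, so take the kinds of energy in turn. Zero-point energy gives a barrier of 27.1 kcal/mol in electronic energy with zero-point energy above the separated molecules at ωB97M-V/def2-TZVP//B3LYP-D3(BJ)/def2-SVP in the gas phase. Enthalpy brings a barrier of 25.9 kcal/mol in enthalpy above the separated molecules at ωB97M-V/def2-TZVP//B3LYP-D3(BJ)/def2-SVP in the gas phase. Free energy comes to a barrier of 40.4 kcal/mol in free energy (harmonic, 1 atm) above the separated molecules at ωB97M-V/def2-TZVP//B3LYP-D3(BJ)/def2-SVP in the gas phase. The Grimme treatment of the low modes gives a barrier of 40.7 kcal/mol in free energy (low modes after Grimme, 1 atm) above the separated molecules at ωB97M-V/def2-TZVP//B3LYP-D3(BJ)/def2-SVP in the gas phase.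

The standard state of a free energy of dissolved molecules is the reference concentration at which each molecule's free energy is quoted. On that footing the harmonic treatment yields a barrier of 38.5 kcal/mol in free energy (harmonic, 1 M) above the separated molecules at ωB97M-V/def2-TZVP//B3LYP-D3(BJ)/def2-SVP in the gas phase. The Grimme treatment of the low modes then yields a barrier of 38.8 kcal/mol in free energy (low modes after Grimme, 1 M) above the separated molecules at ωB97M-V/def2-TZVP//B3LYP-D3(BJ)/def2-SVP in the gas phase.

Now hold the geometries still and change the method. With the saddle point and the minima on both sides kept as optimised at B3LYP-D3(BJ)/def2-SVP, the barrier in electronic energy above the separated molecules in the gas phase comes to 19.2 kcal/mol at B3LYP-D3(BJ)/def2-SVP, 20.4 kcal/mol at M06-2X/6-31G(d), 25.8 kcal/mol at ωB97X-D/def2-TZVP and 24.7 kcal/mol at ωB97M-V/def2-TZVP. From B3LYP-D3(BJ)/def2-SVP to M06-2X/6-31G(d)//B3LYP-D3(BJ)/def2-SVP the barrier, counted from the separated molecules, rises by 1.2 kcal/mol; both barriers are in electronic energy in the gas phase. Likewise, from B3LYP-D3(BJ)/def2-SVP to ωB97X-D/def2-TZVP//B3LYP-D3(BJ)/def2-SVP the barrier, counted from the separated molecules, rises by 6.6 kcal/mol; both barriers are in electronic energy in the gas phase.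

The solvent shifts come last. Going from the gas phase to a conductor-like polarizable continuum model of toluene at B3LYP-D3(BJ)/def2-SVP, in electronic energy, moves the barrier, counted from the separated molecules, by 0.7 kcal/mol: the two values count as about the same. With the second toluene model, going from the gas phase to the SMD (solvation model based on density) continuum model of toluene at B3LYP-D3(BJ)/def2-SVP, in electronic energy, moves the barrier, counted from the separated molecules, by 0.8 kcal/mol: the two values count as about the same. Acetonitrile remains: going from the gas phase to a conductor-like polarizable continuum model of acetonitrile at B3LYP-D3(BJ)/def2-SVP, in electronic energy, raises the barrier, counted from the separated molecules, by 1.3 kcal/mol.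

Finally, see where the step leads. The path ends with a reaction energy that comes to -25.6 kcal/mol in electronic energy between the minima at the two ends of the path at ωB97M-V/def2-TZVP//B3LYP-D3(BJ)/def2-SVP in the gas phase. The geometry's level gives a reaction energy that comes to -22.8 kcal/mol in electronic energy between the minima at the two ends of the path at B3LYP-D3(BJ)/def2-SVP in the gas phase. The other count gives a reaction energy that comes to -28.2 kcal/mol in electronic energy between the separate, relaxed molecules of the two sides at ωB97M-V/def2-TZVP//B3LYP-D3(BJ)/def2-SVP in the gas phase. The blind forecast of -22.0 kcal/mol for the reaction energy in electronic energy between the separate, relaxed molecules of the two sides at ωB97M-V/def2-TZVP//B3LYP-D3(BJ)/def2-SVP in the gas phase came out 6.2 kcal/mol too high.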